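`[CH:4]#[N+:8][CH2-:1].CCOC(=O)[CH:9]=[C:7](C)C`

One change only: the group on C9 is ethoxycarbonyl in `CCOC(=O)[CH:9]=[C:7](C)C` and dimethoxymethyl in `COC(OC)[CH:9]=[C:7](C)C`. Everything else is shared, including the partner `[CH:4]#[N+:8][CH2-:1]`. For the ethoxycarbonyl member the step is drawn as `[CH:4]#[N+:8][CH2-:1].CCOC(=O)[CH:9]=[C:7](C)C>>CCOC(=O)[C@H:9]1[CH2:1][N:8]=[CH:4][C:7]1(C)C`, and the dimethoxymethyl member is drawn the same way, as `[CH:4]#[N+:8][CH2-:1].COC(OC)[CH:9]=[C:7](C)C>>COC(OC)[C@@H:9]1[CH2:1][N:8]=[CH:4][C:7]1(C)C`. Read off the drawing: two bonds form, C4-C7 and C1-C9, C4-N8 drops from a triple to a double bond, and C7-C9 drops to a single bond. C1 is the methylene end of the partner and C4 its other carbon end, with N8 between them. Each product holds a five-membered ring with one nitrogen in it. The changed group sits directly on C9, an atom that gains a bond. C7, its neighbour, carries two methyl groups in both members.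

Questions to settle: what does swapping the group do to the barrier? At the transition state, how long is the new bond at C9 in each member, and how long is the one at C7? How far has each bond come? Where does each step end?

Start with the energy. The setting, unless another is named: electronic energy, ωB97M-V/def2-TZVP//B3LYP-D3(BJ)/def2-SVP, the gas phase, with a barrier measured from the separated molecules. In the calculation, from the dimethoxymethyl member to the ethoxycarbonyl member the barrier in electronic energy above the separated molecules at ωB97M-V/def2-TZVP//B3LYP-D3(BJ)/def2-SVP in the gas phase goes down by 2.7 kcal/mol, from 7.6 kcal/mol to 4.9 kcal/mol.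

Now the two transition states, one bond at a time. Bond orders are Wiberg bond orders in the IAO basis, at B3LYP-D3(BJ)/def2-SVP. The transition state is early in both members. Up for inspection now is C1-C9, the bond on the atom that carries the changed group. Computed distances for this bond: C1-C9 at the transition state of the dimethoxymethyl member, 2.47 Å, is shorter than that bond at the transition state of the ethoxycarbonyl member, 2.65 Å. How far has it come? The share of its change in bond order that C1-C9 has made at the transition state of the ethoxycarbonyl member, 17%, is smaller than that at the transition state of the dimethoxymethyl member, 24%.

Then C4-C7, the new bond at C7. The optimised structures give C4-C7 at the transition state of the ethoxycarbonyl member, 2.26 Å, is shorter than that bond at the transition state of the dimethoxymethyl member, 2.40 Å. On its progress, C4-C7 has made 29% of its change in bond order at the transition state of the ethoxycarbonyl member, and C4-C7 has made 24% of its change in bond order at the transition state of the dimethoxymethyl member.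

Within one member now, both bonds side by side. C4-C7 at the transition state of the ethoxycarbonyl member, 2.26 Å, is shorter than C1-C9, 2.65 Å. C4-C7 at the transition state of the dimethoxymethyl member, 2.40 Å, is shorter than C1-C9, 2.47 Å, and C4-C7 and C1-C9 are about equally far along at the transition state of the dimethoxymethyl member.

Where the step ends: the reaction energy in electronic energy between the separate, relaxed molecules of the two sides at ωB97M-V/def2-TZVP//B3LYP-D3(BJ)/def2-SVP in the gas phase for the dimethoxymethyl member, -76.8 kcal/mol, is lower than that for the ethoxycarbonyl member, -73.7 kcal/mol. The calculation also finds that the barrier in electronic energy above the separated molecules at B3LYP-D3(BJ)/def2-SVP in the gas phase for the dimethoxymethyl member, 5.2 kcal/mol, is higher than that for the ethoxycarbonyl member, 2.3 kcal/mol.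

Does the barrier go along with the C1-C9 distance at the transition state?

In this pair the lower barrier in electronic energy above the separated molecules at ωB97M-V/def2-TZVP//B3LYP-D3(BJ)/def2-SVP in the gas phase goes with the longer C1-C9 distance at the transition state.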